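Read the drawing for what stands on the reacting atoms: `O=c1o[cH:2][c:8](-c2ccccc2)[cH:3][cH:9]1.CC(=O)[C:7]#[CH:5]>>CC(=O)[C:7]1=[CH:5][C@H:9]2C(=O)O[C@@H:2]1[C:8](c1ccccc1)=[CH:3]2`. The step drawn here, read from left to right, is a Diels-Alder reaction of a 2-pyrone with an alkyne.

The pyrone `O=c1o[cH:2][c:8](-c2ccccc2)[cH:3][cH:9]1` is a six-membered ring of five carbons and one oxygen, closed by an ester link. C2 is bonded to the ring oxygen and carries a hydrogen. C9 is bonded to the carbonyl carbon of the ester and also carries a hydrogen. Written with localised bonds, the diene runs from C2 through C8 and C3 to C9, with double bonds at C8-C2 and C9-C3 and a single bond at C3-C8. C8 carries the phenyl group, which places that group right beside C2, and C3 carries a hydrogen.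

The alkyne `CC(=O)[C:7]#[CH:5]` has two unlike ends. C7 carries an acetyl group and C5 carries a hydrogen. As drawn, the acetyl-bearing carbon pairs with C2, and the hydrogen-bearing end pairs with C9.

Two bonds form, C9-C5 and C2-C7. C8-C2 and C9-C3 drop to single bonds, C3-C8 rises to a double bond, and the triple bond C5-C7 becomes a double bond. No bond breaks in this step as drawn.

The product `CC(=O)[C:7]1=[CH:5][C@@H:9]2[CH:3]=[C:8](c3ccccc3)[C@H:2]1OC2=O` has a new six-membered carbon ring, C2, C7, C5, C9, C3 and C8, and the ester link bridges C2 and C9. Those two atoms are now saturated bridgehead carbons with one hydrogen each. C7 bears the acetyl group on its double bond to C5, and C8 bears the phenyl group on its double bond to C3.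

Both barriers are electronic energies in the gas phase, counted from the separated molecules, on geometries from B3LYP-D3(BJ)/def2-SVP. At B3LYP-D3(BJ)/def2-SVP this step's barrier is 13.5 kcal/mol, at B3LYP-D3(BJ)/def2-TZVP 16.3 kcal/mol: a move by +2.8 kcal/mol. The 77 steps of its class computed alike show +3.7 kcal/mol in the median for that change, eight of ten between +3.1 kcal/mol and +4.6 kcal/mol: this step lies under the lower end of that span. In eight of ten or more of these steps the class's median, added to the barrier at B3LYP-D3(BJ)/def2-SVP, gave the barrier at B3LYP-D3(BJ)/def2-TZVP to within 0.9 kcal/mol: on a next step of the class computed alike allow for that much. On this step itself 13.5 kcal/mol with the median added gives 17.2 kcal/mol, 0.9 kcal/mol from the 16.3 kcal/mol at B3LYP-D3(BJ)/def2-TZVP: within that allowance; that allowance is the span's longer side: a step can lie beyond the nearer end of the span and within the allowance; with nothing added the two barriers lie 2.8 kcal/mol apart; this step is itself among the 77 steps counted.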